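Note to self: at the transition state, how far apart are the methylene carbon and the trifluoromethyl radical, and what does getting there cost?

Structures: `C(N1/C(=N\N=C(/c2ccc(cc2)[C:1](=[CH2:3])C)C)SCC1=O)(=O)c1ccccc1.F[C:9](F)F>>C1(=O)CS/C(N1C(c1ccccc1)=O)=N/N=C(\c1ccc([C:1](C)[CH2:3][C:9](F)(F)F)cc1)C`

In kind, the step is an addition of a carbon radical at the unsubstituted end of a vinyl arene.

Reading it off the drawing: one bond forms, C3-C9, joining the methylene carbon of the substrate to the radical carbon, which carries three fluorines. No bond breaks. C3-C1 is drawn double on the left and single on the right, so it becomes single. C1 carries a methyl group and the benzene ring, and in the product C1 is the radical centre. Para to C1 on that ring sits a chain with two linked nitrogens, reaching a five-membered ring that holds sulfur. None of those chain atoms is among the reacting atoms.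

Two open questions on geometry. How long is the forming bond at the saddle point? And has the double bond stretched there?

The saddle point has C3-C9 measuring 2.62 Å in the transition structure and C3-C1 measuring 1.34 Å in the transition state. For comparison, the reactant side has C3-C1 of length 1.33 Å in the path's first minimum. The product side has C3-C9 at 1.51 Å at the product end of the path and C3-C1 measuring 1.50 Å at the path's product end.

Now the energy: how large is the barrier, and where does the step finish? For the energies, barriers start from the complex of both partners, as gas-phase free energy (298 K and 1 atm, low modes after Grimme). The neural network potential OrbMol v2 provided energies and geometries. The computation yields a barrier of 2.0 kcal/mol. For the step as a whole, the figure to remember is a -41.9 kcal/mol reaction energy, between the path's two minima. The barrier is counted from one arrangement and conformer of the partners, and a lower one is not ruled out. The potential imitates ωB97M-V in def2-TZVPD.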